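`CS[C:6](=[S:4])[O:3][c:1]1ccccc1C(C)=O`

Question: which bonds change in this step, and how does the step stand within its class?

C1 is a benzene ring carbon bound to O3, and the ring carbon next to it bears an acetyl group. O3 links C1 to C6, and C6 also carries S4 through a double bond and a methylthio group. The step as drawn is `CS[C:6](=[S:4])[O:3][c:1]1ccccc1C(C)=O>>CS[C:6]([S:4][c:1]1ccccc1C(C)=O)=[O:3]`. The step drawn here, read from left to right, is a 1,3 shift of an aryl group from oxygen to sulfur in O-aryl thiono compounds.

The reactant is a dithiocarbonate with its aryl group held through oxygen. The product is an isomer of it, also a dithiocarbonate, with the aryl group held through sulfur and with O3 as the carbonyl oxygen on C6. On the product side C1-S4 is the new bond, and C1-O3 is gone. O3-C6, a single bond in the reactant, rises to a double bond, and C6-S4 drops to a single bond. In the product S4 links the ring at C1 to C6, and the methylthio group is the other sulfur substituent on C6. The ring neighbours of C1 are the acetyl-bearing carbon and a carbon bearing hydrogen.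

The comparison is of electronic energies in the gas phase; by reaction energy is meant the difference between the reactant and the product, each at its lowest located minimum; the geometries come from B3LYP-D3(BJ)/def2-SVP and stay the same at both levels. This step's reaction energy is -10.6 kcal/mol at B3LYP-D3(BJ)/def2-SVP and -13.0 kcal/mol at B3LYP-D3(BJ)/def2-TZVP; that is a shift of -2.4 kcal/mol. Within the class, over 253 counted steps, the median shift is -2.4 kcal/mol and eight of ten fall between -2.9 kcal/mol and -2.2 kcal/mol; among those counted, this step lies inside that span. On a further step of the class, the reaction energy at B3LYP-D3(BJ)/def2-TZVP is estimated as the one at B3LYP-D3(BJ)/def2-SVP less 2.4 kcal/mol, with a margin of 0.5 kcal/mol, as far as that span reaches from the median; the margin tells how well the one level can stand in for the other in this class, not how accurate either is. Worked on this step, -10.6 kcal/mol less 2.4 kcal/mol makes -13.0 kcal/mol: the value at B3LYP-D3(BJ)/def2-TZVP, to the tenth; the rule aside, 2.4 kcal/mol separates the value at B3LYP-D3(BJ)/def2-SVP from the value at B3LYP-D3(BJ)/def2-TZVP.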